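The bonds to be made and broken are read from `C[C:6]#[N+:5][C-:1](c1c(F)c(F)c(F)c(F)c1F)[CH:7]=[CH2:3]>>C[C:6]1=[N:5][C:1](c2c(F)c(F)c(F)c(F)c2F)=[CH:7][CH2:3]1`. As drawn, from left to right, this step is a 1,5-electrocyclisation of a C-vinyl nitrile ylide. C6-C3 is the one bond to be made, and no bond is broken outright; the remaining changes are changes of order between atoms that stay joined. One molecule gives one molecule, with the same atoms on both sides.

The reactant is an open chain of five heavy atoms. C6 is joined by a triple bond to N5, N5 is joined by a single bond to C1, C1 is joined by a single bond to C7, and C7 is joined by a double bond to C3, the methylene end of the vinyl group. C6 and C3 are the two ends of this chain, and the new bond joins them. C6 carries a methyl group. N5 carries no substituent and bears the formal positive charge. C1 bears the formal negative charge and carries a pentafluorophenyl group, a benzene ring with fluorine on each of its five free carbons. C7 carries one hydrogen and C3 carries two, on both sides of the arrow.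

C1-C7 rises to a double bond. C7-C3 drops to a single bond. C6-N5 is a triple bond in the reactant and a double bond in the product. The product is a neutral five-membered ring of C6, N5, C1, C7 and C3, in which C3 is a ring methylene bonded to C6, with the methyl group on C6 and the pentafluorophenyl group on C1.

Barriers from the reactant at its lowest located minimum, in electronic energy, in the gas phase, on geometries optimised at B3LYP-D3(BJ)/def2-SVP. Between B3LYP-D3(BJ)/def2-SVP and ωB97M-V/def2-TZVP this step's barrier moves by -2.8 kcal/mol: from 11.4 kcal/mol to 8.6 kcal/mol. The class's own record, 66 steps computed alike: a median move of -2.7 kcal/mol, eight of ten from -3.4 kcal/mol to -2.2 kcal/mol: this step lies inside that span. The barrier at B3LYP-D3(BJ)/def2-SVP with the class's median added came within 0.7 kcal/mol of the barrier at ωB97M-V/def2-TZVP in eight of ten or more of these steps: allow for as much on a next step of the class. For this step the sum is 8.7 kcal/mol and the barrier at ωB97M-V/def2-TZVP 8.6 kcal/mol: 0.1 kcal/mol apart, within the allowance; without the median added the miss is 2.8 kcal/mol; this step is itself among the 66 steps counted.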